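A: The bonds in question stand in `C[Si](C)(C)C[CH2:9][C:3]Cl>>C[Si](C)(C)C/[CH:9]=[CH:3]/Cl`: H9-C3 forms and H9-C9 breaks.

B: Take me through the left-hand side. Which atoms carry what?

A: C3 is bonded to C9 and to chlorine, and those are its only two bonds. C9 carries H9, a second hydrogen and a methylene group, and that methylene group is bonded to the silicon of the trimethylsilyl group.

B: And the right-hand side?

A: The former H9 now stands on C3, which still carries the chlorine. C9 keeps its second hydrogen and the methylene group. C9-C3 rises to a double bond.

B: What about the rest of the molecule?

A: The methyl groups, the silicon and the methylene group are drawn with the same connections on both sides. H9 is the one atom that changes its place, from C9 to the neighbouring carbon.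

B: The step drawn here, read from left to right, is a 1,2-shift of hydrogen in a singlet carbene.

A: The carbene carbon is C3, with its two bonds to C9 and chlorine, and C9 is the atom that gives up H9.

B: Two conventions, please, before any numbers.

A: Energies are given in electronic energy at B3LYP-D3(BJ)/def2-SVP in the gas phase, unless something else is named, and a barrier is counted from the minimum at the reactant end of the path. Also, the bond orders are of Wiberg's kind, in the IAO basis.

B: Where does H9 stand between C9 and C3 near the start of the stretch in which the bonds change?

A: 5% into the stretch of the path in which the bonds change, the electronic energy at B3LYP-D3(BJ)/def2-SVP in the gas phase stands at 2.0 kcal/mol above the minimum at the reactant end of the path; H9-C3 is 1.79 Å long (bond order 0.12), H9-C9 is 1.14 Å long (0.80).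

B: Where does the transition state lie?

A: The transition state lies at 49% of the stretch of the path in which the bonds change.

B: How high is it?

A: The climb comes out as a barrier in electronic energy above the minimum at the reactant end of the path at B3LYP-D3(BJ)/def2-SVP in the gas phase that comes to 7.5 kcal/mol. Next to it stands a barrier in electronic energy above the minimum at the reactant end of the path at ωB97M-V/def2-TZVP//B3LYP-D3(BJ)/def2-SVP in the gas phase that comes to 6.3 kcal/mol.

B: How far have H9-C3 and H9-C9 changed at the transition state?

A: The two forming and breaking bonds have made 44% of their change in bond order at the transition state, on average: by that measure (under 40% early, over 60% late) it is central; where it lies on the way, in per cent of the stretch, is another measure. Along the path the bonds change in one stage.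

B: And beyond the transition state, where does H9 stand between C3 and C9?

A: 88% into the stretch of the path in which the bonds change, the electronic energy at B3LYP-D3(BJ)/def2-SVP in the gas phase stands at 10.7 kcal/mol below the minimum at the reactant end of the path; H9-C3 is 1.15 Å long (bond order 0.84), H9-C9 is 1.67 Å long (0.09). The point at 88% of that stretch is not the path's end: its energy stands 51.5 kcal/mol above the minimum at the product end of the path. The calculation gives a reaction energy in electronic energy between the minima at the two ends of the path at B3LYP-D3(BJ)/def2-SVP in the gas phase that comes to -62.2 kcal/mol.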